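Groups first, read straight off the drawing: `C/[N:1]=[N+:8](\C)[N-:7]c1ccccc1F.Cl[C:9]#[CH:4]>>C[N:1]1[N:8](C)[N:7](c2ccccc2F)[C:9](Cl)=[CH:4]1`. Along the nitrogen chain, N1 carries a methyl group, the middle atom N8 carries the other methyl group, and N7 carries a phenyl ring with fluorine on the ring carbon next to the one bound to N7. The formal charges sit on this chain as well, plus on N8 and minus on N7, with a double bond between N1 and N8 and a single bond between N8 and N7. The partner is chloroacetylene: a carbon-carbon triple bond with chlorine on C9 and hydrogen on C4. The two ends of the nitrogen chain add across that triple bond. N1-C4 forms, joining the methyl-bearing end of the chain to the hydrogen-bearing carbon, and N7-C9 forms, joining the aryl-bearing end to the chlorine-bearing carbon; no bond breaks. N1-N8 drops to a single bond, and C4-C9 drops to a double bond. What is new in the product is a neutral ring of five atoms, closed through N1, N8, N7, C9 and C4, in which C4 bears its hydrogen and is bonded to N1, and C9 bears its chlorine and is bonded to N7.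

For this reaction's class there is a card (a summary in numbers, counted over reactions of one class), made from 47 reactions that we computed ourselves; as drawn, each is a 1,3-dipolar cycloaddition of an azimine to an alkyne; without exception they pair an azimine that bears methyl groups on its middle nitrogen and one end nitrogen and a group on the other, with a terminal alkyne; for each the path counted is the one that bonds the substituted carbon of the alkyne to the end nitrogen of the dipole that bears no methyl group; each holds 15 to 19 non-hydrogen atoms in all. A barrier counts from the separated molecules; all energies are electronic, at ωB97M-V/def2-TZVP//B3LYP-D3(BJ)/def2-SVP in the gas phase. On the card the middle eight tenths of the barriers run from 11.3 kcal/mol to 17.7 kcal/mol, around a median of 15.1 kcal/mol. With each member left out in turn, the median of the others misses its barrier by 2.4 kcal/mol on the mean and comes within two kcal/mol for 51% of them. For this reaction the estimate, the median of the other members, is 15.0 kcal/mol. Computed for this reaction itself, the barrier is 16.6 kcal/mol. That lies inside the span of the card's middle eight tenths. By 1.6 kcal/mol the estimate is too low: a miss smaller than the card's mean error, 2.4 kcal/mol. At the saddle point, for N1-C4 eight of ten of the card's reactions have 1.96 Å to 2.06 Å, the card estimates 2.01 Å, and the calculation gives 2.03 Å; for N7-C9 eight of ten of the card's reactions have 2.24 Å to 2.46 Å, the card estimates 2.33 Å, and the calculation gives 2.37 Å. Which of the two forming bonds is the longer, the estimate has right: N7-C9.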